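You asked me: what happens to the bonds in this step, and how high is the climb?

Start with the drawing: `C[N:5]1[C:10](=[O:9])[C:1](=[O:4])[CH:7]=[C:6]1C1CC1>>C/[N:5]=[C:6](\C1CC1)[CH:7]=[C:1]=[O:4].[C-:10]#[O+:9]`. On the left stands a five-membered ring. Going round it, one meets N5, C10, C1, C7 and C6. N5 carries a methyl group, and its ring neighbour C6 carries a cyclopropyl group. C10 is a carbonyl carbon with O9 on it, bound to N5 on one side and to C1 on the other. C1 is a second carbonyl carbon with O4 on it, and it sits next to C7, which is double-bonded to C6. The step drawn here, read from left to right, is a loss of carbon monoxide from a pyrrole-2,3-dione to an imidoylketene. Two bonds break, N5-C10 and C10-C1, and C10 leaves with O9. In the remaining chain, N5-C6 rises to a double bond, C7-C6 drops to a single bond and C1-C7 rises to a double bond; in the departing carbon monoxide, C10-O9 rises to a triple bond.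

What would one expect from these structures alone? The forecaster reasoned that C10-C1 would be a weak bond, a single bond between two carbonyl carbons. It expected that bond to lengthen first. The amide bond N5-C10 was expected to give way in a second, later phase, once C10 was largely detached at the other end. The forecaster pictured two stages on a path through one transition state. That transition state should sit roughly midway, since C10-C1 would be nearly broken while N5-C10 would only be starting to stretch. Giving up the amide stabilization should add to the cost of the climb.

Now follow the path itself. What follows is electronic energy at B3LYP-D3(BJ)/def2-SVP in the gas phase wherever nothing else is named, with each barrier counted from the minimum at the reactant end of the path. By bond order is meant the Wiberg bond order in the IAO basis, by charge the IAO charge. Keep your eye on C10 and its two ring bonds. 25% into the stretch of the path in which the bonds change, the electronic energy at B3LYP-D3(BJ)/def2-SVP in the gas phase stands at 27.7 kcal/mol above the minimum at the reactant end of the path; N5-C10 is 1.60 Å long (bond order 0.85), C10-C1 is 1.97 Å long (0.60).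

Where does the transition state lie? The transition state comes at 60% of the stretch of the path in which the bonds change. The blind forecast that the transition state would be central does not hold: the two breaking bonds have made 76% of their change in bond order at the transition state, on average: by that measure (under 40% early, over 60% late) it is late; where it lies on the way, in per cent of the stretch, is another measure.

Do N5-C10 and C10-C1 change together or one after the other? N5-C10 is half changed at 40% of the stretch of the path in which the bonds change, and C10-C1 is half changed at 40% of that stretch. The blind forecast that C10-C1 would change before N5-C10 along the path stays open: the calculation does not settle it.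

As for the shape of the path, the forecast that the path would run in two stages does not hold: the path runs in one stage.

Return now to C10 and its two bonds. 100% into the stretch of the path in which the bonds change, the electronic energy at B3LYP-D3(BJ)/def2-SVP in the gas phase stands at 42.5 kcal/mol above the minimum at the reactant end of the path; N5-C10 is 2.49 Å long (bond order 0.13), C10-C1 is 2.88 Å long (0.02). At 100% of that stretch the path is not yet at its end: the energy there lies 3.4 kcal/mol above the minimum at the product end of the path. The calculation gives a reaction energy of 39.1 kcal/mol in electronic energy between the minima at the two ends of the path at B3LYP-D3(BJ)/def2-SVP in the gas phase.

How high is the climb? It comes out as a 43.7 kcal/mol barrier in electronic energy above the minimum at the reactant end of the path at ωB97M-V/def2-TZVP//B3LYP-D3(BJ)/def2-SVP in the gas phase. Beside it stands a 45.8 kcal/mol barrier in electronic energy above the minimum at the reactant end of the path at B3LYP-D3(BJ)/def2-SVP in the gas phase. The blind forecast of 36.0 kcal/mol for the barrier in electronic energy above the minimum at the reactant end of the path at B3LYP-D3(BJ)/def2-SVP in the gas phase was 9.8 kcal/mol too low. On the same geometries the more reliable ωB97M-V/def2-TZVP gives this step a reaction energy of +30.4 kcal/mol.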